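`F/[CH:8]=[CH:9]/[CH:4]=[CH2:6].COC(=O)[C:3](Cl)=[CH2:7]`

Notes to self on this series. Bonds to make: C6-C3 and C8-C7 are the two new bonds. C4-C9 rises to a double bond. C6-C4 drops to a single bond, C9-C8 drops to a single bond, and C3-C7 drops to a single bond. Going around the product ring, the six atoms run C3, C6, C4, C9, C8, C7. The chloro member as a whole, for reference: `F/[CH:8]=[CH:9]/[CH:4]=[CH2:6].COC(=O)[C:3](Cl)=[CH2:7]>>COC(=O)[C@@:3]1(Cl)[CH2:6][CH:4]=[CH:9][C@@H:8](F)[CH2:7]1`.

What differs? The diene `[CH2:6]=[CH:4]/[CH:9]=[CH:8]/F` is the same in all four members, with its fluorine on C8 and a methylene end at C6. The change sits on the other partner. In `[CH2:7]=[C:3](Cl)C(=O)OC`, C3 carries the ester group and a chlorine, and C7 is a methylene end. `[CH2:7]=[C:3](Br)C(=O)OC` has bromine at that spot, `[CH2:7]=[C:3](F)C(=O)OC` has fluorine, and `[CH2:7]=[C:3](CO)C(=O)OC` has a hydroxymethyl group. The varied group therefore stands directly on C3, one of the atoms that takes a new bond. Grouping as drawn: chloro, bromo and fluoro put a halogen atom straight on C3, while hydroxymethyl puts a carbon there, with the oxygen one atom out.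

Open questions: how high is the barrier for each member, and what changes from member to member along with it?

For the energies: unless something else is named, an energy here is an electronic energy at ωB97M-V/def2-TZVP on geometries from B3LYP-D3(BJ)/def2-SVP in the gas phase, and a barrier is counted from the separated molecules. Take the chloro and bromo members side by side: the barrier in electronic energy above the separated molecules at ωB97M-V/def2-TZVP//B3LYP-D3(BJ)/def2-SVP in the gas phase for the chloro member, 17.4 kcal/mol, and that for the bromo member, 17.0 kcal/mol, are about the same. Now the other two: the barrier in electronic energy above the separated molecules at ωB97M-V/def2-TZVP//B3LYP-D3(BJ)/def2-SVP in the gas phase for the hydroxymethyl member, 18.3 kcal/mol, and that for the fluoro member, 18.8 kcal/mol, are about the same. The four barriers cover a range of 1.8 kcal/mol between the lowest and the highest value of the barrier in electronic energy above the separated molecules at ωB97M-V/def2-TZVP//B3LYP-D3(BJ)/def2-SVP in the gas phase in the series.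

Next quantity, the reaction energy once the ring has closed: in rising order of the reaction energy in electronic energy between the separate, relaxed molecules of the two sides at ωB97M-V/def2-TZVP//B3LYP-D3(BJ)/def2-SVP in the gas phase: the bromo member, -50.1 kcal/mol, and the fluoro member, -50.1 kcal/mol, and the chloro member, -49.3 kcal/mol, about the same; the hydroxymethyl member, -48.2 kcal/mol.

Now the geometry of the transition state, one distance at a time. C6-C3 is the new bond at the carbon bearing the varied group: in rising order of the length of C6-C3 at the transition state: the fluoro member, 2.40 Å; the chloro member, 2.47 Å, and the hydroxymethyl member, 2.47 Å, and the bromo member, 2.48 Å, about the same. The other new bond, C8-C7, joins the fluorine-bearing carbon to the methylene end of the partner. The optimised structures have a C8-C7 distance of 2.06 Å at the transition state of the chloro member and a C8-C7 distance of 2.07 Å at the transition state of the bromo member. The remaining pair comes with a C8-C7 distance of 2.09 Å at the transition state of the hydroxymethyl member and a C8-C7 distance of 2.11 Å at the transition state of the fluoro member.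

Which of the two new bonds has come further? Bond orders are Wiberg bond orders in the IAO basis, at B3LYP-D3(BJ)/def2-SVP. At the transition state of the chloro member, C6-C3 is less advanced than C8-C7, and at the transition state of the bromo member, C8-C7 is further along than C6-C3. C8-C7 is further along than C6-C3 at the transition state of the hydroxymethyl member.

How far along is the whole change? The transition state is early in all four members. On average the two forming bonds stand at 34% of their change in bond order at the transition state of the fluoro member, and on average the two forming bonds stand at 34% of their change in bond order at the transition state of the chloro member. On average the two forming bonds stand at 34% of their change in bond order at the transition state of the bromo member, and on average the two forming bonds stand at 34% of their change in bond order at the transition state of the hydroxymethyl member.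

Last question: how evenly do the bonds change? The calculation assigns a synchronicity of 0.71 at the transition state of the chloro member and a synchronicity of 0.72 at the transition state of the bromo member. It also assigns a synchronicity of 0.75 at the transition state of the hydroxymethyl member and a synchronicity of 0.77 at the transition state of the fluoro member.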